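In `C[C:5]1=[C:4]([N+](=O)[O-])[C:2](=[O:9])[C:3](=[O:7])[N:8]1C>>C/[C:5]([C:4]([N+](=O)[O-])=[C:2]=[O:9])=[N:8]\C.[C-:3]#[O+:7]`, a nitro group sits on C4, and methyl groups sit on C5 and on the ring nitrogen N8; C2 and C3 each carry a carbonyl oxygen, O9 and O7. As drawn, from left to right, this step is a loss of carbon monoxide from a pyrrole-2,3-dione to an imidoylketene. The reactant `C[C:5]1=[C:4]([N+](=O)[O-])[C:2](=[O:9])[C:3](=[O:7])[N:8]1C` is a five-membered ring of one nitrogen and four carbons. N8 is bonded to C3 and C5, C4 is double-bonded to C5, and C2 links C4 to C3, so the two carbonyl carbons stand side by side and C3 sits next to the nitrogen. The product side holds two molecules: the open-chain imidoylketene `C/[N:8]=[C:5](\C)[C:4](=[C:2]=[O:9])[N+](=O)[O-]` and carbon monoxide `[C-:3]#[O+:7]`. The bonds N8-C3 and C3-C2 break, and these are the two ring bonds at C3. C3 leaves the ring with O7, and C3-O7 rises to a triple bond. No new bond joins two atoms that were unconnected in the reactant. Within the open chain, N8-C5 rises to a double bond, the imine of the product; C4-C5 drops to a single bond; and C2-C4 rises to a double bond. The ketene unit runs C4, C2, O9, and the imine carbon C5 stands directly on C4. Each reaction energy is taken between the separate, relaxed molecules of the two sides; the two levels differ in how the energy is computed, not in the structures: the geometries are those of B3LYP-D3(BJ)/def2-SVP; all energies are electronic energies in the gas phase. This step's reaction energy reads 37.7 kcal/mol at B3LYP/def2-SVP and 41.9 kcal/mol at B3LYP-D3(BJ)/def2-SVP: the reaction energy shifts by +4.2 kcal/mol. Within the class, over 226 counted steps, the same change of level shifts the reaction energy by +3.9 kcal/mol in the median, by +3.4 kcal/mol to +4.2 kcal/mol in eight of ten; among those counted, this step lies at the upper end of that span. For a further step of this class, its reaction energy at B3LYP/def2-SVP plus 3.9 kcal/mol stands for the one at B3LYP-D3(BJ)/def2-SVP, with a margin of 0.5 kcal/mol, that span's farthest reach from its median; the margin is on the shift between the two levels alone, not on how accurate either level is. Applied to this step, the rule turns 37.7 kcal/mol into 41.6 kcal/mol (plus 3.9 kcal/mol); the calculation at B3LYP-D3(BJ)/def2-SVP has 41.9 kcal/mol, 0.3 kcal/mol away, inside the margin. With the geometries unchanged, a better level, ωB97M-V/def2-TZVP, gives this step a reaction energy of +31.8 kcal/mol.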